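`CC[B:8](CC)[CH2:5][C:4](C(C)C)=[O:2]`

The bonds to be made and broken are B8-O2 and B8-C5, in the reaction `CC[B:8](CC)[CH2:5][C:4](C(C)C)=[O:2]>>CC[B:8](CC)[O:2][C:4](C(C)C)=[CH2:5]`. As drawn, from left to right, this step is a 1,3-shift of boron from carbon to oxygen in an alpha-boryl ketone. The reactant is a ketone. Its carbonyl carbon C4 carries a double bond to O2, an isopropyl group and the methylene carbon C5. C5 bears two hydrogens and is joined to B8, and B8 carries two ethyl groups as well, which gives boron three carbon neighbours. O2 is bonded to C4 alone and has no bond to boron in the reactant. The reacting atoms make up a chain of four: B8 on C5, C5 on C4, C4 on O2. B8-C5 breaks and B8-O2 forms. C5-C4 rises to a double bond and C4-O2 drops to a single bond. The product has boron on oxygen: B8 bears O2 and two ethyl groups, and C5 is a methylene end with two hydrogens. In the steps of this class one molecule passes through the saddle point; either barrier is a height above the reactant at its lowest located minimum; energies, harmonic frequencies and geometries are from B3LYP-D3(BJ)/def2-SVP, gas phase. Zero-point energy is what a molecule's vibrations keep at absolute zero; a barrier takes in its change from starting point to saddle point. A correction of -0.5 kcal/mol leads from this step's barrier of 9.6 kcal/mol in electronic energy to 9.1 kcal/mol with zero-point energy. In the 88 steps counted for this class the median correction is -1.4 kcal/mol, four in five from -2.0 kcal/mol to -0.1 kcal/mol; this step's correction lies inside that range. With only the electronic barrier of a further step in hand: take off 1.4 kcal/mol, keep 1.3 kcal/mol as margin; at least four of five counted steps lay inside. Here: 9.6 kcal/mol less 1.4 kcal/mol leaves 8.2 kcal/mol, against 9.1 kcal/mol computed: 0.9 kcal/mol apart, inside the margin.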